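For the bonds to be made and broken, I start from the drawing: `O=C(C(F)(F)F)[C:3]#[N+:8][S-:5].COC(=O)[C:7]#[C:9]C(F)(F)F>>COC(=O)[c:7]1[c:3](C(=O)C(F)(F)F)[n:8][s:5][c:9]1C(F)(F)F`. As drawn, from left to right, this step is a 1,3-dipolar cycloaddition of a nitrile sulfide to an alkyne.

On the left stand two small molecules. The nitrile sulfide is a three-atom chain, C3, N8 and S5 in that order, with a triple bond between C3 and N8, a formal plus charge on N8 and a formal minus charge on S5. C3 carries a trifluoroacetyl group, which is a ketone carbonyl bearing a trifluoromethyl group. The alkyne has C7 and C9 as its two triple-bonded carbons. C7 carries a methyl ester and C9 carries a trifluoromethyl group.

The product is a single neutral molecule built on a five-membered ring of three carbons, one nitrogen and one sulfur. Two new bonds are needed to reach it. C3-C7 forms between the carbon end of the nitrile sulfide and the alkyne carbon with the ester. S5-C9 forms between the sulfur end and the alkyne carbon with the trifluoromethyl group. No atom parts from a neighbour, and what goes is one bond out of each triple bond. With the ring written in alternating single and double bonds, C3-N8 is a double bond on the product side, and C7-C9 is a double bond as well. The formal charges on N8 and S5 are gone. The ketone on C3 and the ester on C7 now stand on neighbouring ring carbons.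

The class is one in which two molecules become one; a reaction energy here is the product side's energy less the reactant side's, taken between the separate, relaxed molecules of the two sides; the geometries, the harmonic frequencies and the energies all come from one level, B3LYP-D3(BJ)/def2-SVP in the gas phase; 298.15 K, every species an ideal gas at 1 atm. A correction of +20.2 kcal/mol leads from this step's reaction energy of -88.1 kcal/mol in electronic energy to -67.9 kcal/mol in free energy. By itself the entropy term is +17.8 kcal/mol: of two molecules' translation and rotation only one molecule's is left in the product; the rest of the correction, +2.4 kcal/mol, is zero-point energy and thermal enthalpy. Leaving the class aside and counting all 22,021 computed steps in which two molecules become one, none larger than 28 non-hydrogen atoms, the middle one of the corrections is +18.1 kcal/mol; four in five stay between +16.1 kcal/mol and +19.7 kcal/mol; without a class to go by, the estimate is the electronic reaction energy plus 18.1 kcal/mol, give or take 2.0 kcal/mol. That margin comes from the classes counted, most of them cycloadditions, and does not hold for every class: many steps that join two molecules add only about 15 kcal/mol. In this class by itself 396 steps are counted: a median correction of +17.4 kcal/mol, with four in five from +15.9 kcal/mol to +19.4 kcal/mol; this step's own correction lies over that range. To estimate the reaction energy in free energy of a further step of this class, add 17.4 kcal/mol to its electronic reaction energy and allow 2.0 kcal/mol, as far as that range reaches from the median; a margin here is on the correction alone, not on the reaction energy's own accuracy. Worked on this step, the rule by the count of molecules gives -70.0 kcal/mol; computed: -67.9 kcal/mol; 2.1 kcal/mol apart, outside the count's margin of 2.0 kcal/mol. With the class's median instead, -88.1 kcal/mol plus 17.4 kcal/mol makes -70.7 kcal/mol, 2.8 kcal/mol away from the computed -67.9 kcal/mol, outside the class's margin of 2.0 kcal/mol; of the two the rule by the count of molecules lands nearer. On the same geometries the more reliable ωB97M-V/def2-TZVP gives this step an electronic reaction energy of -98.4 kcal/mol.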